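`c1coc(C[N:9]2CCCC2)c1.N#C[CH2:3][Br:7]`

N9-C3 has to be made and C3-Br7 has to be broken in `c1coc(C[N:9]2CCCC2)c1.N#C[CH2:3][Br:7]>>N#C[CH2:3][N+:9]1(Cc2ccco2)CCCC1.[Br-:7]`. The step drawn here, read from left to right, is a Menshutkin reaction (an amine with an alkyl halide).

Take nothing from the drawing beyond what it shows, and read the left side atom by atom. N9 stands in a saturated five-membered ring and carries a further carbon, a methylene that links it to a second five-membered ring, the one with the oxygen. That oxygen ring bears its side chain on the carbon next to the oxygen. N9 has three carbon neighbours and no formal charge. C3 is a methylene carbon between the cyano group and Br7. On the right side N9 has four carbon neighbours, C3 among them, and a formal positive charge, while Br7 stands alone as an anion with a formal negative charge. Nothing else in the drawing changes: the three carbon neighbours of N9 stay bonded to it, and the cyano group stays on C3.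

Before any number is believed, its terms have to be clear. Energies are given in electronic energy at B3LYP-D3(BJ)/ma-def2-SVP (with p functions on hydrogen) in a conductor-like polarizable continuum model of acetonitrile, unless something else is named, and a barrier is counted from the complex of the two partners; the geometries were optimised in that medium too. By bond order is meant the Wiberg bond order in the IAO basis. Along the path the bonds change in one stage.

How far apart are N9 and C3 at the opening of the stretch, and how much of C3-Br7 is there? At 1% of the stretch of the path in which the bonds change the electronic energy at B3LYP-D3(BJ)/ma-def2-SVP (with p functions on hydrogen) in a conductor-like polarizable continuum model of acetonitrile is 2.2 kcal/mol above the complex of the two partners, with N9-C3 at 2.63 Å (bond order 0.06), C3-Br7 at 2.05 Å (0.87).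

Where does the transition state lie? The transition state comes at 40% of the stretch of the path in which the bonds change. Judged by how far the bond changes have come, the transition state is early.

How high is the barrier, read at two levels? The calculation finds a barrier in electronic energy above the complex of the two partners at B3LYP-D3(BJ)/ma-def2-SVP (with p functions on hydrogen) in a conductor-like polarizable continuum model of acetonitrile that comes to 8.8 kcal/mol. Beside it stands a barrier in electronic energy above the complex of the two partners at ωB97M-V/def2-TZVP//B3LYP-D3(BJ)/ma-def2-SVP (with p functions on hydrogen) in a conductor-like polarizable continuum model of acetonitrile that comes to 16.0 kcal/mol.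

Now the bond to Br7 and the bond to N9 again. What stands between N9 and C3, and between C3 and Br7, toward the close of the stretch? At 96% of the stretch of the path in which the bonds change the electronic energy at B3LYP-D3(BJ)/ma-def2-SVP (with p functions on hydrogen) in a conductor-like polarizable continuum model of acetonitrile is 14.4 kcal/mol below the complex of the two partners, with N9-C3 at 1.64 Å (bond order 0.85), C3-Br7 at 2.90 Å (0.05). The point at 96% of that stretch is not the path's end: its energy stands 9.5 kcal/mol above the minimum at the product end of the path. The calculation puts the step at a -23.9 kcal/mol reaction energy in electronic energy between the minima at the two ends of the path at B3LYP-D3(BJ)/ma-def2-SVP (with p functions on hydrogen) in a conductor-like polarizable continuum model of acetonitrile.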